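Let's begin with what the drawing tells you. The reactant is `COCC[C@@:9]1([O:7]C)[N:6]=[N:1]1`, and it holds a three-membered ring. C9, N6 and N1 make up that ring, and the two nitrogens are joined by a double bond. What else sits on C9? You find a methoxy group, attached through O7, and a chain of two methylene units with a second methoxy group at its end. Neither nitrogen carries a substituent.

Now read the whole step: `COCC[C@@:9]1([O:7]C)[N:6]=[N:1]1>>COCC[C:9][O:7]C.[N:6]#[N:1]`.

The step drawn here, read from left to right, is a loss of dinitrogen from a diazirine to a carbene.

What has to change? C9-N6 and C9-N1 break, which opens the ring. N6-N1 is drawn double on the left and triple on the right, in `N#N`. C9 is left in `C[O:7][C:9]CCOC`, bonded only to the chain and to O7. For everything that comes next, you need one convention: the charges are IAO charges and the bond orders are of Wiberg's kind, in the IAO basis, at B3LYP-D3(BJ)/def2-SVP.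

That leaves several open questions. Do the two ring bonds stretch alike? How far has each one come at the transition state? What is happening to the nitrogen pair, and does O7 take any part?

Start with the lengths. In the reactant the ring has C9-N6 measuring 1.46 Å at the reactant end of the path and C9-N1 measuring 1.45 Å. The saddle point shows lengths of 2.01 Å for C9-N6 and 1.71 Å for C9-N1 at the transition state. And the bond orders? Here, the bond order of C9-N6 at the transition state, 0.53, is smaller than that of C9-N1, 0.69. How far has each bond travelled? C9-N6 has made 43% of its change in bond order at the transition state, and C9-N1 has made 27% of its change in bond order. The calculation also assigns the pair a synchronicity of 0.77 at the transition state.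

Next, look at the neighbours of those ring bonds. At this same point the nitrogen pair has N6-N1 with a bond order of 2.31 at the transition state, and the oxygen on the carbon has C9-O7 with a bond order of 1.25. What about the charge on the carbon itself? C9 carries a charge of 0.34 e on C9 at the reactant end of the path, set against a charge of 0.16 e on C9 at the transition state.

Where does this saddle point lie between the two ends? The transition state is early, and the path has a single stage.

Only now do you ask about the energy. Barriers are counted from the minimum at the reactant end of the path; unless something else is named they are given in electronic energy, in the gas phase, at ωB97M-V/def2-TZVP//B3LYP-D3(BJ)/def2-SVP. How high is the climb? The calculation finds a 29.4 kcal/mol barrier in electronic energy above the minimum at the reactant end of the path at ωB97M-V/def2-TZVP//B3LYP-D3(BJ)/def2-SVP in the gas phase. And where does the step finish? It closes with a reaction energy in electronic energy between the minima at the two ends of the path at ωB97M-V/def2-TZVP//B3LYP-D3(BJ)/def2-SVP in the gas phase that comes to -4.7 kcal/mol.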